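`CC(C)(c1ccc([N+](=O)[O-])cc1)[C:9]#[CH:8].Cl[B:6](Cl)[Cl:2]>>CC(C)(c1ccc([N+](=O)[O-])cc1)/[C:9](=[CH:8]/[Cl:2])[B:6](Cl)Cl`

`CC(C)(c1c(F)c(F)c(F)c(F)c1F)[C:9]#[CH:8].Cl[B:6](Cl)[Cl:2]>>CC(C)(c1c(F)c(F)c(F)c(F)c1F)/[C:9](=[CH:8]/[Cl:2])[B:6](Cl)Cl`

The pair shown is made of two reactions of a single class: each time, from left to right as drawn, a haloboration of an alkyne, boron and the halogen adding to one side over four centres.

Common to the 4-nitrophenyl member and the pentafluorophenyl member is the reacting core. The left-hand side of each holds boron trichloride, with B6 bearing Cl2 and two further chlorines, beside a terminal alkyne. The triple bond of that alkyne joins C8, the carbon with the hydrogen, to C9, which is bonded to a carbon carrying two methyl groups and an aryl ring. The right-hand side of each holds a single molecule, an alkene with boron on one end and chlorine on the other. Two bonds are new there: C9-B6 and C8-Cl2. B6-Cl2 is gone. C9-C8, a triple bond on the left-hand side, is a double bond on the right-hand side, and B6 on C9 and Cl2 on C8 stand on one side of it. The one group that is changed is the aryl ring. In the 4-nitrophenyl member it is a phenyl ring with a nitro group para to the point of attachment; in the pentafluorophenyl member each of the five remaining ring carbons bears a fluorine. On both sides of each reaction this group sits further off from the atoms whose bonds change: the carbon with the two methyl groups lies between the ring and C9.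

Which member has the lower, that is the more negative, reaction energy is said only for differences above 1.0 kcal/mol; neither the kind of energy nor the medium changes: each number is an electronic reaction energy in the gas phase; at neither level is a structure relaxed again: reactants and products stand as optimised at B3LYP-D3(BJ)/def2-SVP; one definition serves both members: right-hand side less left-hand side, taken between the separate, relaxed molecules of the two sides. The 4-nitrophenyl member has a reaction energy of -19.4 kcal/mol at B3LYP-D3(BJ)/def2-SVP, the pentafluorophenyl member one of -20.9 kcal/mol; the difference comes to 1.5 kcal/mol, and the lower value belongs to the pentafluorophenyl member. Taken at ωB97M-V/def2-TZVP, the reaction energy is -14.9 kcal/mol in the 4-nitrophenyl member's case and -16.5 kcal/mol in the pentafluorophenyl member's: the pentafluorophenyl member is lower in reaction energy by 1.6 kcal/mol. On paper, the pentafluorophenyl member's reaction forwards and the 4-nitrophenyl member's backwards add up to an exchange, whose energy is the pentafluorophenyl member's reaction energy less the 4-nitrophenyl member's. Putting ωB97M-V/def2-TZVP in place of B3LYP-D3(BJ)/def2-SVP shifts the 4-nitrophenyl member's reaction energy by +4.5 kcal/mol and the pentafluorophenyl member's by +4.4 kcal/mol; the difference reads -1.5 kcal/mol at B3LYP-D3(BJ)/def2-SVP and -1.6 kcal/mol at ωB97M-V/def2-TZVP and so changes by 0.1 kcal/mol. In this class, where 52 pairs of 61 reactions are counted, a reaction energy shifts by 4.0 kcal/mol in the median, a difference by 0.3 kcal/mol (sizes only); eight in ten differences change by 0.4 kcal/mol at most; a lower member is named at B3LYP-D3(BJ)/def2-SVP in 28 pairs; at ωB97M-V/def2-TZVP that member stays lower in 25, gives way in none, and the call is too close in 3; the pairs counted for the class include this pair. For one more pair from the class, the difference at B3LYP-D3(BJ)/def2-SVP serves as the estimate at ωB97M-V/def2-TZVP, to within 0.4 kcal/mol eight times out of ten; the lower member stays the lower in 25 of 28 pairs that can be ranked; for a single reaction energy the median shift is 4.0 kcal/mol: at least twice a difference's 0.3 kcal/mol; what is measured is the change of level, not the error of either level. For this pair the rule is off by 0.1 kcal/mol, a miss within the 0.4 kcal/mol that covers eight pairs in ten; the ranking is the same both times: the pentafluorophenyl member lies lower at B3LYP-D3(BJ)/def2-SVP and at ωB97M-V/def2-TZVP.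

How often such an estimate holds was counted on some computed cases of the class; for further cases it may hold less often.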